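I start with what the forecaster had in view. It had the two drawn molecules, the list of bonds that change, and the question. It had no energy, no length, no charge. I put myself in the same seat and look at the drawings.

Partner A is `C[N:9]=[N+:2]=[N-:4]`, which bears N2, N4 and N9, and partner B is `C[C:7](C)=[CH:5]C=O`, which bears C5 and C7. The whole step reads `C[N:9]=[N+:2]=[N-:4].C[C:7](C)=[CH:5]C=O>>C[N:9]1[N:2]=[N:4][C:7](C)(C)[C@H:5]1C=O`. Partner A is a chain of three nitrogens with a methyl group on N9. Partner B has a carbon-carbon double bond, C5-C7, with the aldehyde group on C5 and two methyl groups on C7. In the product `C[N:9]1[N:2]=[N:4][C:7](C)(C)[C@H:5]1C=O` a five-membered ring is drawn. Two new bonds are needed. N9-C5 forms. N4-C7 forms. C5-C7 drops to a single bond, and so does N2-N9. No bond is marked as breaking.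

Now the forecaster's line of thought. The forecaster reasoned that the aldehyde group would pull electron density out of the double bond. It reasoned that this would leave C7 as the electrophilic end. The forecaster mistook N4 for the most nucleophilic atom of the three-nitrogen chain; in an azide that is the substituted nitrogen, here N9. From that mistaken premise it expected the contact of N4 with C7 to be the stronger one on electronic grounds. The forecaster argued that the two methyl groups on C7 would get in the way of N4. That bond should therefore stay stretched, the forecaster thought. The approach of N9 to C5 was expected to be the more open one. The forecaster concluded that the two effects would roughly cancel, so that the two distances should come out close to each other. It guessed that the distance from N4 to C7 would be the somewhat longer of the two. For the barrier, the forecaster reasoned that the aldehyde group would bring it down and that the two methyl groups would push it up. It expected a value of the moderate kind. The saddle point should then sit about midway along the path, in the forecaster's view.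

Now I go to the calculation. Geometry comes first. The reacting atoms form a ring of five atoms at the saddle point, with the aldehyde's carbonyl group s-trans to the reacting C5-C7 double bond, and the path runs in one stage. I take the bond at the aldehyde-bearing carbon. The optimised saddle point has N9-C5 measuring 2.15 Å at the transition state. On this distance, the forecast of 2.18 Å for N9-C5 was 0.03 Å too long, which counts as a hit. Next I take the bond at the carbon with the two methyl groups. Here I find N4-C7 measuring 2.05 Å. The forecast of 2.30 Å for N4-C7 was 0.25 Å too long.

How far have the bonds come? A convention is needed for that: the charges are IAO charges and the bond orders are of Wiberg's kind, in the IAO basis, at B3LYP-D3(BJ)/def2-SVP. With it, N9-C5 has made 32% of its change in bond order at the transition state, and N4-C7 has made 43% of its change in bond order. As a single figure, the two forming bonds have made 37% of their change in bond order on average. Where the saddle point lies on the path: the blind forecast that the transition state would be central does not hold: the saddle point is early.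

The energy is what remains. One convention again: energies are given in electronic energy at ωB97M-V/def2-TZVP//B3LYP-D3(BJ)/def2-SVP in the gas phase, unless something else is named, and a barrier is counted from the complex of the two partners. The product side closes with a reaction energy of -24.2 kcal/mol in electronic energy between the minima at the two ends of the path at ωB97M-V/def2-TZVP//B3LYP-D3(BJ)/def2-SVP in the gas phase. The climb to the saddle point comes out as a 25.9 kcal/mol barrier in electronic energy above the complex of the two partners at ωB97M-V/def2-TZVP//B3LYP-D3(BJ)/def2-SVP in the gas phase. For that height, the blind forecast of 21.0 kcal/mol for the barrier in electronic energy above the complex of the two partners at ωB97M-V/def2-TZVP//B3LYP-D3(BJ)/def2-SVP in the gas phase was 4.9 kcal/mol too low.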